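Put yourself at the reactant end of the path, with the whole reaction on the board in front of you: `C[CH:8]1[NH:9][C:3]1(C)[C:6](O)=[O:5]>>C/[CH:8]=[N:9]/[C:3](C)=[C:6](O)[OH:5]`. Take the left-hand structure atom by atom. You have a three-membered ring made of C3, C8 and N9. C3 carries a methyl group and a carboxylic acid group, whose carbon is C6 and whose doubly bonded oxygen is O5. C8 carries the second methyl group, and N9 carries the hydrogen H9. Now go to the right-hand structure. The ring is gone, and you have an open chain: C8 is doubly bonded to N9, N9 is singly bonded to C3, C3 is doubly bonded to C6, and C6 holds two hydroxyl groups, one of them made of O5 and H9.

What has to change? Two bonds break and one forms. N9-H9 breaks, C3-C8 breaks, and O5-H9 forms. C8-N9 rises to a double bond, C6-C3 rises to a double bond, and C6-O5 drops to a single bond.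

Two conventions for the walk along the path. What follows is electronic energy at B3LYP-D3(BJ)/def2-SVP in the gas phase wherever nothing else is named, with each barrier counted from the minimum at the reactant end of the path. By bond order is meant the Wiberg bond order in the IAO basis, by charge the IAO charge.

Keep your eye on H9, between N9 and O5, and on the ring bond C3-C8. 23% into the stretch of the path in which the bonds change, the electronic energy at B3LYP-D3(BJ)/def2-SVP in the gas phase stands at 27.2 kcal/mol above the minimum at the reactant end of the path; O5-H9 is 1.71 Å long (bond order 0.08), N9-H9 is 1.04 Å long (0.82), C3-C8 is 1.75 Å long (0.79).

Where, on the way of H9 from N9 to O5, does the transition state lie? The transition state comes at 70% of the stretch of the path in which the bonds change, and judged by how far the bond changes have come, the transition state is late. How high is the transition state that H9 has to pass? The calculation gives a 63.7 kcal/mol barrier in electronic energy above the minimum at the reactant end of the path at B3LYP-D3(BJ)/def2-SVP in the gas phase. Beside it stands a 67.1 kcal/mol barrier in electronic energy above the minimum at the reactant end of the path at ωB97M-V/def2-TZVP//B3LYP-D3(BJ)/def2-SVP in the gas phase.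

Do the two bonds at H9 change together or one after the other? Along the path N9-H9 and O5-H9 change together: O5-H9 reaches half of its change at 52% of the stretch of the path in which the bonds change, and N9-H9 reaches half of its change at 52% of that stretch. And the ring bond C3-C8, how far along the stretch does it go through its own midpoint? C3-C8 reaches half of its change at 66% of that stretch. Which has come further at the transition state, N9-H9 or C3-C8? At the transition state, C3-C8 is less advanced than N9-H9. You can also say this of the whole change at C3, C8, N9 and H9: the path has a single stage.

Now look once more at O5-H9, N9-H9 and C3-C8. 77% into the stretch of the path in which the bonds change, the electronic energy at B3LYP-D3(BJ)/def2-SVP in the gas phase stands at 63.2 kcal/mol above the minimum at the reactant end of the path; O5-H9 is 1.02 Å long (bond order 0.68), N9-H9 is 1.71 Å long (0.16), C3-C8 is 1.92 Å long (0.36). At 77% of that stretch the path is not yet at its end: the energy there lies 58.8 kcal/mol above the minimum at the product end of the path. The step has a reaction energy in electronic energy between the minima at the two ends of the path at B3LYP-D3(BJ)/def2-SVP in the gas phase that comes to 4.4 kcal/mol.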